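On the left of `COc1cccc[c:3]1[O:4]/[CH:8]=[N:1]/C>>COc1cccc[c:3]1[N:1](C)[CH:8]=[O:4]`, the ring carbon C3 carries O4, one ring neighbour of C3 carries a methoxy group, and the other ring neighbour carries a hydrogen.

As drawn, from left to right, this step is a Chapman rearrangement.

The reactant is an aryl formimidate: O4 links the benzene ring to C8, C8 carries one hydrogen, and a double bond joins C8 to N1, which carries a methyl group. The product is a formamide, and its nitrogen carries that methyl group and the methoxy-substituted ring. The two molecules are isomers, each neutral, with no formal charge on any atom. On the product side C3-N1 is the new bond, and C3-O4 is gone. O4-C8 rises to a double bond, and C8-N1 drops to a single bond. N1 has two bonded partners in the reactant, C8 and the methyl carbon, and three in the product, with C3 added. O4 has two partners in the reactant, C3 and C8, and one in the product, C8.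

A reaction energy is the difference between the reactant and the product, each at its lowest located minimum; both levels are run on one set of geometries, from B3LYP-D3(BJ)/def2-SVP; the comparison is of electronic energies in the gas phase. From B3LYP-D3(BJ)/def2-SVP to B3LYP-D3(BJ)/def2-TZVP this step's reaction energy goes from -22.7 kcal/mol to -21.1 kcal/mol; the shift is +1.6 kcal/mol. Over 151 counted steps of this class, the shift has a median of +1.0 kcal/mol, eight of ten from +0.2 kcal/mol to +1.6 kcal/mol; this step, one of those counted, lies at the upper end of that span. As to a further step of the class, the estimate of the reaction energy at B3LYP-D3(BJ)/def2-TZVP is the value at B3LYP-D3(BJ)/def2-SVP plus 1.0 kcal/mol, with a margin of 0.8 kcal/mol (how far the span above reaches from its median); that margin is on the change of level alone. For this step the rule yields -22.7 kcal/mol plus 1.0 kcal/mol, that is -21.7 kcal/mol; at B3LYP-D3(BJ)/def2-TZVP the calculation gives -21.1 kcal/mol, 0.6 kcal/mol away, inside the margin.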